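The reacting atoms can be read off the drawing. In `CC(=O)[N-:8]/[N+:4](C)=[N:3]/C` a chain of three nitrogens runs from N8, which carries the acetyl group and the formal negative charge, through N4, which carries a methyl group and the formal positive charge, to N3, which carries a second methyl group and is double-bonded to N4. In `COC[C:7]#[CH:5]` the triple bond joins C5, which bears a single hydrogen, to C7, which bears the methoxymethyl group. The step as drawn is `CC(=O)[N-:8]/[N+:4](C)=[N:3]/C.COC[C:7]#[CH:5]>>COC[C:7]1=[CH:5][N:8](C(C)=O)[N:4](C)[N:3]1C`. As drawn, from left to right, this step is a 1,3-dipolar cycloaddition of an azimine to an alkyne. Two bonds form in it, N3-C7 and N8-C5: the methyl-bearing end of the nitrogen chain joins the carbon with the methoxymethyl group, and the acetyl-bearing end joins the carbon with the hydrogen. N3-N4 drops to a single bond. C7-C5 drops to a double bond. The product holds a five-membered ring of three nitrogens and two carbons, and the drawn formal charges are gone.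

The saddle point of this step and the minima on both sides were optimised at B3LYP-D3(BJ)/def2-SVP, and every other level named below is a single point on those geometries. How high is the barrier at the geometry's own level? What does each change of level do to that number, and in which direction? How large is the reaction energy at each level? For the energies that come next, unless something else is named, barriers are counted from the separated molecules and given in electronic energy, in the gas phase, at B3LYP-D3(BJ)/def2-SVP.

One change touches the basis set alone: going from B3LYP-D3(BJ)/def2-SVP to B3LYP-D3(BJ)/6-31G(d)//B3LYP-D3(BJ)/def2-SVP, in electronic energy in the gas phase, moves the barrier, counted from the separated molecules, by 0.2 kcal/mol: the two values count as about the same. Two further levels differ from the geometry's own in both functional and basis set. In one of these two cases, going from B3LYP-D3(BJ)/def2-SVP to ωB97M-V/def2-TZVP//B3LYP-D3(BJ)/def2-SVP, in electronic energy in the gas phase, raises the barrier, counted from the separated molecules, by 6.8 kcal/mol. In the other case, going from B3LYP-D3(BJ)/def2-SVP to ωB97X-D/6-311+G(d,p)//B3LYP-D3(BJ)/def2-SVP, in electronic energy in the gas phase, raises the barrier, counted from the separated molecules, by 6.1 kcal/mol.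

Now the barriers themselves, in the same order of levels, with the geometry's own level at the head. On the geometries optimised at B3LYP-D3(BJ)/def2-SVP, the saddle point's and those of the minima on both sides, the barrier in electronic energy above the separated molecules in the gas phase comes to 6.9 kcal/mol at B3LYP-D3(BJ)/def2-SVP, 6.7 kcal/mol at B3LYP-D3(BJ)/6-31G(d), 13.7 kcal/mol at ωB97M-V/def2-TZVP and 13.0 kcal/mol at ωB97X-D/6-311+G(d,p).

The remaining quantity is the energy of the whole step, from the two reactants to the ring. At the geometry's own level the step comes with a -67.3 kcal/mol reaction energy in electronic energy between the separate, relaxed molecules of the two sides at B3LYP-D3(BJ)/def2-SVP in the gas phase. The change of basis set alone gives a -66.1 kcal/mol reaction energy in electronic energy between the separate, relaxed molecules of the two sides at B3LYP-D3(BJ)/6-31G(d)//B3LYP-D3(BJ)/def2-SVP in the gas phase. Of the two levels that differ in both functional and basis set, one gives a -65.1 kcal/mol reaction energy in electronic energy between the separate, relaxed molecules of the two sides at ωB97M-V/def2-TZVP//B3LYP-D3(BJ)/def2-SVP in the gas phase. The other gives a -66.0 kcal/mol reaction energy in electronic energy between the separate, relaxed molecules of the two sides at ωB97X-D/6-311+G(d,p)//B3LYP-D3(BJ)/def2-SVP in the gas phase.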